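The forecaster could see the drawn structures, the bonds that change, the level of theory and the medium; it could see no energy, no length and no bond order from the calculation. The reactant `C[C:5]1(C)O[CH:4]1[C:8]1(C)[CH2:1][O:3]1` holds two three-membered oxygen rings joined through the bond between C4 and C8. One ring contains C5, which bears two methyl groups, together with C4 and an oxygen atom. The other contains C8, which bears one methyl group, together with O3 and the methylene carbon C1. The products are `C[C:8]1=[CH:4]O[C:5]1(C)C`, a four-membered ring with one oxygen atom and one double bond, and `[CH2:1]=[O:3]`. To get from one side to the other, C8-C1 breaks and C8-O3 breaks, which releases C1 and O3 as the small product. In the same step C5-C4 breaks and C8-C5 forms, so that C5 moves from C4 to C8 while its oxygen atom stays on C4. The whole change is written as `C[C:5]1(C)O[CH:4]1[C:8]1(C)[O:3][CH2:1]1>>C[C:5]1(C)O[CH:4]=[C:8]1C.[O:3]=[CH2:1]`.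

The forecaster reasoned that loss of both ring partners would leave C8 as a divalent carbon if nothing else happened. It reasoned that such an extrusion should be very costly, and that the shift of C5 would repay only part of the cost. The forecaster thought that the methyl groups on C5 and on C8 would help somewhat. The barrier was therefore expected to lie below that of a pure extrusion, since the forecaster pictured the shift and the departure as happening in one act. At the saddle point C5 was expected to bridge C4 and C8, with the old bond stretched and the new one still long. The forecaster argued that breaking and forming would have come about equally far, so the transition state should be central.

The geometry comes before the energies. The optimised saddle point is marked by a single imaginary frequency of 648i cm-1. For the bond that closes the new ring, the product end of the path has C8-C5 at 1.53 Å at the product end of the path. The saddle point has C8-C5 at 2.02 Å at the transition state. The forecast of 2.15 Å for C8-C5 was 0.13 Å too long, which counts as a hit. The bond that C5 gives up starts with C5-C4 at 1.48 Å at the reactant end of the path, and the saddle point has C5-C4 at 1.81 Å at the transition state. For this second distance, the forecast of 1.95 Å for C5-C4 was 0.14 Å too long, which counts as a hit. The two bonds that tie C8 to the departing fragment begin as C8-C1 at 1.47 Å at the reactant end of the path and C8-O3 at 1.43 Å. In the saddle-point structure they appear as C8-C1 at 1.60 Å at the transition state and C8-O3 at 2.17 Å.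

How far has each bond come at that point? A convention is needed to answer: bond orders are Wiberg bond orders in the IAO basis and charges are IAO charges, at B3LYP-D3(BJ)/def2-SVP. For the migrating carbon, C8-C5 has made 41% of its change in bond order at the transition state, and C5-C4 has made 58% of its change in bond order. On the side of the departing fragment, C8-C1 has made 17% of its change in bond order, while C8-O3 has made 73% of its change in bond order. As for the sequence there, along the path C8-O3 changes before C8-C1. Along the path the bonds change in one stage. On average the four forming and breaking bonds stand at 47% of their change in bond order at the transition state. Concerning the place of the saddle point on the path, the blind forecast that the transition state would be central holds: the transition state is central.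

The energies remain, and they follow one convention: the level is ωB97M-V/def2-TZVP//B3LYP-D3(BJ)/def2-SVP in the gas phase and the energies are given in electronic energy, unless something else is named; a barrier is counted from the minimum at the reactant end of the path. Between its two ends the step shows a reaction energy of 11.5 kcal/mol in electronic energy between the minima at the two ends of the path at ωB97M-V/def2-TZVP//B3LYP-D3(BJ)/def2-SVP in the gas phase. On the geometry level itself the climb comes out as a barrier of 74.5 kcal/mol in electronic energy above the minimum at the reactant end of the path at B3LYP-D3(BJ)/def2-SVP in the gas phase. A second functional on the same structures yields a barrier of 80.6 kcal/mol in electronic energy above the minimum at the reactant end of the path at M06-2X/def2-TZVP//B3LYP-D3(BJ)/def2-SVP in the gas phase. The third calculation finds a barrier of 78.3 kcal/mol in electronic energy above the minimum at the reactant end of the path at ωB97M-V/def2-TZVP//B3LYP-D3(BJ)/def2-SVP in the gas phase. The blind forecast of 48.0 kcal/mol for the barrier in electronic energy above the minimum at the reactant end of the path at ωB97M-V/def2-TZVP//B3LYP-D3(BJ)/def2-SVP in the gas phase was 30.3 kcal/mol too low.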